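`CC(C)/[CH:1]=[S+:9]/[O-:6].CC[C:2](C)=[CH2:5]>>CC[C@@:2]1(C)[O:6][S:9][C@H:1](C(C)C)[CH2:5]1`

`CC(C)/[CH:1]=[S+:9]/[O-:6].C[C:2](c1ccco1)=[CH2:5]>>CC(C)[C@@H:1]1[S:9][O:6][C@@:2](C)(c2ccco2)[CH2:5]1`

Each of the two reactions drawn here, read from left to right, is a 1,3-dipolar cycloaddition of a sulfine (a thiocarbonyl oxide) to an alkene.

One group separates the two reactions: the ethyl member has an ethyl group on C2 of the alkene, and the 2-furyl member has a 2-furyl group on that atom, a five-membered furan ring bonded through the carbon next to its ring oxygen. The sulfine is the same molecule in each case. Its C1 bears an isopropyl group and one hydrogen and is double-bonded to S9; S9 carries the formal positive charge and is bonded to O6, which carries the formal negative charge. Each alkene is terminal, with C5 as its methylene end and C2 bearing a methyl group alongside the varied group. In both members two bonds form, C1-C5 and O6-C2, and no pair of bonded atoms comes apart. C1-S9 drops to a single bond, and C5-C2 drops to a single bond. The varied group sits directly on a reacting atom: C2 is the atom at which O6-C2 forms. Each product is a neutral five-membered ring running through S9, O6, C2, C5 and C1, in which C2 holds the methyl and varied groups, C1 holds the isopropyl group, and C5 is a methylene link between them.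

At 1.0 kcal/mol or less a gap counts as too close to call; no structure is optimised anew for either level: the geometries are those of B3LYP-D3(BJ)/def2-SVP; a barrier means, for both members, the height above the separated molecules; the kind of energy and the medium stay the same throughout: electronic energy, in the gas phase. Each member's transition state is the endo one; the exo paths are not compared here. Endo and exo go by the alkene's methyl group here, and not by the group that is varied. The ethyl member comes to a barrier of 6.5 kcal/mol at B3LYP-D3(BJ)/def2-SVP, the 2-furyl member to one of 5.6 kcal/mol: 0.9 kcal/mol apart, and so too close to call. At B3LYP-D3(BJ)/def2-TZVP the calculation gives 14.5 kcal/mol for the ethyl member and 12.9 kcal/mol for the 2-furyl member: the 2-furyl member has the lower one, by 1.6 kcal/mol. The barriers move by +8.0 kcal/mol for the ethyl member and by +7.3 kcal/mol for the 2-furyl member between B3LYP-D3(BJ)/def2-SVP and B3LYP-D3(BJ)/def2-TZVP: the gap (the 2-furyl member's barrier less the ethyl member's) goes from -0.9 kcal/mol to -1.6 kcal/mol and so moves by 0.7 kcal/mol. With 436 pairs of 356 reactions of this class counted, the sizes of the moves have these medians: 9.1 kcal/mol for a barrier, 0.9 kcal/mol for a gap; for eight of ten gaps the move is 1.5 kcal/mol or less; where the gap is called at B3LYP-D3(BJ)/def2-SVP, in 297 pairs, the order holds at B3LYP-D3(BJ)/def2-TZVP in 243, turns in none and is too close to call in 54; the count holds this pair too. Should a further pair of this class come up, the gap at B3LYP-D3(BJ)/def2-TZVP is usually found within 1.5 kcal/mol of the gap at B3LYP-D3(BJ)/def2-SVP; a barrier by itself moves by 9.1 kcal/mol in the median, at least twice as far as a gap (0.9 kcal/mol); none of these numbers says how accurate either level is. For this pair the gap's move is 0.7 kcal/mol: within the 1.5 kcal/mol of eight in ten; at B3LYP-D3(BJ)/def2-SVP the two are too close to call; at B3LYP-D3(BJ)/def2-TZVP the 2-furyl member has the lower barrier.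

How often such an estimate holds was counted on some computed cases of the class; for further cases it may hold less often.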